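Step to study: `[CH:1]#[N+:3][S-:7].C[C:9]1=[CH:8]CCCC1=O>>C[C@@:9]12C(=O)CCC[C@@H:8]1[S:7][N:3]=[CH:1]2`. C9 carries a methyl group and stands next to the ketone carbonyl carbon. C8 carries one hydrogen and a ring methylene group. On the other molecule, C1 is a terminal carbon with one hydrogen, bonded to the positive N3, and S7 is the negative end on that same nitrogen. C1-C9 forms, S7-C8 forms, C1-N3 drops from a triple to a double bond, and C9-C8 drops to a single bond. The product has a five-membered ring fused to the six-membered ring of the ketone.

As drawn, from left to right, this step is a 1,3-dipolar cycloaddition of a nitrile sulfide to an alkene.

The forecaster reasoned that the dipole should add readily to an alkene conjugated with a carbonyl group. It reasoned that bond formation at C9 would create a quaternary centre and work against a fast reaction. It expected the ring alkene to be less accessible than a terminal one. The forecaster expected the lost conjugation between alkene and carbonyl to cost something in the transition state. It concluded that the barrier should stand somewhat above that of an unhindered alkene. For the overall energy the forecaster expected a downhill step, with two pi bonds traded for two sigma bonds and the unstable dipole quenched. The forecaster thought the weak carbon-sulfur bond and the new quaternary centre would temper that energy release.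

The level is ωB97M-V/def2-TZVP//B3LYP-D3(BJ)/def2-SVP in the gas phase and the energies are given in electronic energy, unless something else is named; a barrier is counted from the separated molecules. The calculation gives a barrier of 6.2 kcal/mol in electronic energy above the separated molecules at ωB97M-V/def2-TZVP//B3LYP-D3(BJ)/def2-SVP in the gas phase. The blind forecast of 13.0 kcal/mol for the barrier in electronic energy above the separated molecules at ωB97M-V/def2-TZVP//B3LYP-D3(BJ)/def2-SVP in the gas phase came out 6.8 kcal/mol too high.

Now to the kinds of energy, starting from that bare value. With the zero-point term included, the climb comes to a barrier of 7.5 kcal/mol in electronic energy with zero-point energy above the separated molecules at ωB97M-V/def2-TZVP//B3LYP-D3(BJ)/def2-SVP in the gas phase. The enthalpy of activation is the heat taken up in going from the reactants to the saddle point at constant pressure, with zero-point and thermal motion counted in. That quantity appears here as a barrier of 6.6 kcal/mol in enthalpy above the separated molecules at ωB97M-V/def2-TZVP//B3LYP-D3(BJ)/def2-SVP in the gas phase. Moving on to free energy, the step has a barrier of 18.9 kcal/mol in free energy (harmonic, 1 atm) above the separated molecules at ωB97M-V/def2-TZVP//B3LYP-D3(BJ)/def2-SVP in the gas phase. The low-mode treatment gives a barrier of 19.2 kcal/mol in free energy (low modes after Grimme, 1 atm) above the separated molecules at ωB97M-V/def2-TZVP//B3LYP-D3(BJ)/def2-SVP in the gas phase. Switching the standard state leaves a barrier of 17.0 kcal/mol in free energy (harmonic, 1 M) above the separated molecules at ωB97M-V/def2-TZVP//B3LYP-D3(BJ)/def2-SVP in the gas phase and a barrier of 17.3 kcal/mol in free energy (low modes after Grimme, 1 M) above the separated molecules at ωB97M-V/def2-TZVP//B3LYP-D3(BJ)/def2-SVP in the gas phase.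

Next, the same structures with other methods. On the geometries optimised at B3LYP-D3(BJ)/def2-SVP, the saddle point's and those of the minima on both sides, the barrier in electronic energy above the separated molecules in the gas phase comes to 2.1 kcal/mol at B3LYP-D3(BJ)/def2-SVP, 12.0 kcal/mol at B3LYP/6-31G(d), 2.2 kcal/mol at B3LYP-D3(BJ)/6-31G(d), 8.7 kcal/mol at ωB97X-D/def2-TZVP and 6.2 kcal/mol at ωB97M-V/def2-TZVP. Counted against the geometry's own level, in electronic energy in the gas phase, the change from B3LYP-D3(BJ)/def2-SVP to B3LYP/6-31G(d)//B3LYP-D3(BJ)/def2-SVP raises the barrier, counted from the separated molecules, by 9.9 kcal/mol. Adding the next comparison, in electronic energy in the gas phase, the change from B3LYP-D3(BJ)/def2-SVP to B3LYP-D3(BJ)/6-31G(d)//B3LYP-D3(BJ)/def2-SVP moves the barrier, counted from the separated molecules, by 0.1 kcal/mol, which counts as about the same. And for the remaining functional on the list of shifts, in electronic energy in the gas phase, the change from B3LYP-D3(BJ)/def2-SVP to ωB97X-D/def2-TZVP//B3LYP-D3(BJ)/def2-SVP raises the barrier, counted from the separated molecules, by 6.6 kcal/mol.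

Where does the step lead? The path has a reaction energy in electronic energy between the minima at the two ends of the path at ωB97M-V/def2-TZVP//B3LYP-D3(BJ)/def2-SVP in the gas phase that comes to -39.7 kcal/mol. The geometry's own level has a reaction energy in electronic energy between the minima at the two ends of the path at B3LYP-D3(BJ)/def2-SVP in the gas phase that comes to -30.0 kcal/mol. The two sides have a reaction energy in electronic energy between the separate, relaxed molecules of the two sides at ωB97M-V/def2-TZVP//B3LYP-D3(BJ)/def2-SVP in the gas phase that comes to -47.4 kcal/mol. On this last quantity, the blind forecast of -42.0 kcal/mol for the reaction energy in electronic energy between the separate, relaxed molecules of the two sides at ωB97M-V/def2-TZVP//B3LYP-D3(BJ)/def2-SVP in the gas phase came out 5.4 kcal/mol too high.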